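`CC(=O)OC[N+:5]([BH-:3](C)C)=[C:4](C)C>>CC(=O)OC[N:5]([B:3](C)C)[CH:4](C)C`

`COC[N+:5]([BH-:3](C)C)=[C:4](C)C>>COC[N:5]([B:3](C)C)[CH:4](C)C`

The two reactions shown share their class: either one, taken from left to right as drawn, is a hydride shift from boron to carbon in the Lewis adduct of a borane and an imine.

The single change between the two structures is the group on N5: an acetoxymethyl group in the acetoxymethyl member, a methoxymethyl group in the methoxymethyl member. The left-hand side of each reaction is a neutral adduct with two formal charges: N5 is positive and carries a double bond to C4 and a single bond to B3, while B3 is negative and holds two methyl groups and the hydrogen H3. C4 bears two methyl groups. The right-hand side of each reaction is an uncharged molecule in which B3 is bonded to two methyl groups and N5, and C4 bears the former H3 beside its two methyl groups. In both members the new bond is H3-C4 and B3-H3 is lost; C4-N5 drops to a single bond. The varied group stands directly on N5 on both sides, on an atom whose bonds change and next to B3 and C4. Its methylene carbon is bonded to N5 in both members; the difference lies further off, on the oxygen beyond that carbon, which carries an acetyl group in the acetoxymethyl member and a methyl group in the methoxymethyl member.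

Lower means further towards the negative; at 1.0 kcal/mol or less apart, two reaction energies are too close to call; both reaction energies are defined alike: the difference between the reactant and the product, each at its lowest located minimum, with the left-hand side subtracted; the same structures, those optimised in the gas phase, are used in both media; what is compared throughout is the electronic reaction energy at B3LYP-D3(BJ)/def2-SVP.

In the gas phase the acetoxymethyl member shows a reaction energy of -32.4 kcal/mol, the methoxymethyl member one of -31.7 kcal/mol: too close to call, the difference being 0.7 kcal/mol.

In a conductor-like polarizable continuum model of acetonitrile, -28.2 kcal/mol is computed as the reaction energy of the acetoxymethyl member, -27.0 kcal/mol as that of the methoxymethyl member; the two differ by 1.2 kcal/mol, with the acetoxymethyl member the lower.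

Subtracting the acetoxymethyl member's reaction energy from the methoxymethyl member's gives the energy of a formal exchange: the methoxymethyl member's reaction forwards, the acetoxymethyl member's backwards.

Putting the conductor-like model of acetonitrile in place of the gas phase shifts the acetoxymethyl member's reaction energy by +4.2 kcal/mol and the methoxymethyl member's by +4.7 kcal/mol: the difference goes from +0.7 kcal/mol to +1.2 kcal/mol, a change of 0.5 kcal/mol.

The count for this class covers 130 pairs built from 95 reactions: the median shift of a reaction energy is 5.9 kcal/mol in size, the median change of a difference 0.6 kcal/mol; eight in ten differences change by 1.0 kcal/mol or less; a lower member can be named in the gas phase in 86 pairs: in the conductor-like model of acetonitrile the same member is lower in 75, the other in none, and the call is too close in 11; this pair was itself counted for the class.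

In the case of one more pair from this class, the difference in the conductor-like model of acetonitrile can be put equal to the one in the gas phase, a rule that is off by 1.0 kcal/mol or less eight times out of ten; the ranking is kept in 75 of 86 ranked pairs; a difference changes by 0.6 kcal/mol in the median, a reaction energy on its own shifts by 5.9 kcal/mol: at least twice as much; what is measured is the change of medium, not the error of the continuum model.

Carried over unchanged, this pair's difference would be off by 0.5 kcal/mol, within the 1.0 kcal/mol allowed; the call is too close in the gas phase; in the conductor-like model of acetonitrile the lower reaction energy belongs to the acetoxymethyl member.

How often such an estimate holds was counted on some computed cases of the class; for further cases it may hold less often.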